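Start at the reactant end, with two molecules and nothing yet joined: `CCCC#[N+][S-]` and `O=C1CCOCC1`. As a chemist at the hood, I read the drawing before I look at any computed value. The full step, with its atoms labelled, is `CCC[C:9]#[N+:7][S-:6].C1C[C:8](=[O:2])CCO1>>CCC[C:9]1=[N:7][S:6][C:8]2(CCOCC2)[O:2]1`.

The step drawn here, read from left to right, is a 1,3-dipolar cycloaddition of a nitrile sulfide to a carbonyl group.

On the left, C9 carries a straight propyl chain and is drawn with a triple bond to N7. N7 bears a formal plus charge and is joined to S6, which bears a formal minus charge. The ketone is a six-membered ring with one oxygen in it. That ring oxygen sits opposite the carbonyl group, with two methylene groups on either side of the carbonyl carbon C8. C8 is drawn with a double bond to O2.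

Now the right-hand side. Two bonds form, C9-O2 and S6-C8. O2-C8 drops to a single bond, and C9-N7 is drawn double there. The formal charges on N7 and S6 are gone. A new ring now runs through C9, N7, S6, C8 and O2, and C8 is shared between this ring and the old one.

Where on the path does the transition state lie, and how high is it? A word on conventions comes in here: the setting, unless another is named: electronic energy, B3LYP-D3(BJ)/def2-SVP, the gas phase, with a barrier measured from the complex of the two partners. Also, bond orders are Wiberg bond orders in the IAO basis and charges are IAO charges.

The pairs to watch are C9 with O2 and S6 with C8. 4% into the stretch of the path in which the bonds change, the electronic energy at B3LYP-D3(BJ)/def2-SVP in the gas phase stands at 6.6 kcal/mol above the complex of the two partners; C9-O2 is 2.55 Å long (bond order 0.02), S6-C8 is 2.94 Å long (0.08).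

Where does the transition state for closing C9-O2 and S6-C8 lie? The transition state lies at 52% of the stretch of the path in which the bonds change.

How high is the transition state that joins C9 to O2 and S6 to C8? The climb comes out as a barrier of 14.5 kcal/mol at B3LYP-D3(BJ)/def2-SVP in the gas phase, in electronic energy, above the complex of the two partners. Beside it, for the same closure of C9-O2 and S6-C8, stands a barrier of 14.5 kcal/mol at ωB97M-V/def2-TZVP//B3LYP-D3(BJ)/def2-SVP in the gas phase, in electronic energy, above the complex of the two partners.

How far have C9-O2 and S6-C8 come at the transition state? At the transition state the two forming bonds stand, on average, at 34% of their change in bond order; under 40% counts as early and over 60% as late, so it is early; the per cent of the stretch measures something else, the place on the way.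

For the closure of C9-O2 and S6-C8, the path runs in one stage.

Look again at the pairs C9 with O2 and S6 with C8. 76% into the stretch of the path in which the bonds change, the electronic energy at B3LYP-D3(BJ)/def2-SVP in the gas phase stands at 3.7 kcal/mol above the complex of the two partners; C9-O2 is 1.62 Å long (bond order 0.74), S6-C8 is 2.33 Å long (0.67).

At 76% of that stretch the path is not yet at its end: the energy there lies 25.7 kcal/mol above the minimum at the product end of the path. The step has a -22.0 kcal/mol reaction energy at B3LYP-D3(BJ)/def2-SVP in the gas phase, in electronic energy, between the minima at the two ends of the path. For steps much like this one the more reliable ωB97M-V/def2-TZVP puts the reaction energy about 10 kcal/mol lower than B3LYP-D3(BJ)/def2-SVP does, which would make it about -32 kcal/mol for this step.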